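`COc1ccc([C@H:3]([O:6][CH:4]=[CH2:7])[CH:2]=[CH2:5])cc1`

C3 is the busy carbon as drawn: it carries a para-methoxyphenyl ring and one hydrogen, and it is bonded to O6 and to C2. O6 is an ether oxygen that also links to C4, and C4 is double-bonded to the methylene end C7. C2 is double-bonded to a second methylene end, C5.

The step as drawn: `COc1ccc([C@H:3]([O:6][CH:4]=[CH2:7])[CH:2]=[CH2:5])cc1>>COc1ccc(/[CH:3]=[CH:2]/[CH2:5][CH2:7][CH:4]=[O:6])cc1`.

As drawn, from left to right, this step is a Claisen-type [3,3]-sigmatropic rearrangement of an allyl vinyl or allyl aryl ether, sulfide or amine.

C7-C5 forms and O6-C3 breaks. C4-O6 rises to a double bond and C3-C2 rises to a double bond. C7-C4 drops to a single bond and C2-C5 drops to a single bond. The path here runs through a boat: at the saddle point the six ring atoms lie roughly as in the boat form of cyclohexane.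

From the structures the forecaster reasoned that breaking O6-C3 would leave partial positive character on C3. It reasoned that the para-methoxyphenyl ring should stabilise that charge strongly. The forecaster expected a dissociative transition state, with O6-C3 already stretched while C7-C5 would still be long. Cleavage of O6-C3 should then run ahead of the formation of C7-C5. The aryl group should lower the barrier below that of an unsubstituted allyl vinyl ether, and the boat should raise it back somewhat. The forecaster argued that the strongly exothermic formation of a conjugated styrene and a carbonyl group would make the transition state early. The forecaster expected no intermediate, and the path should run in one stage.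

Now the path itself. What follows is electronic energy at B3LYP-D3(BJ)/def2-SVP in the gas phase, with each barrier counted from the minimum at the reactant end of the path, wherever nothing else is named. The bond orders are of Wiberg's kind, in the IAO basis and the charges are IAO charges.

Where does the transition state lie? 40% of the stretch of the path in which the bonds change lies before the transition state. The pair to watch there is C7-C5 and O6-C3. The point at 40% of the stretch of the path in which the bonds change has an electronic energy at B3LYP-D3(BJ)/def2-SVP in the gas phase of 25.4 kcal/mol above the minimum at the reactant end of the path, with 2.64 Å for C7-C5 (bond order 0.20), 2.04 Å for O6-C3 (0.34). The blind forecast that the transition state would be early does not hold: judged by how far the bond changes have come at the transition state, 42% on average (under 40% early, over 60% late), the transition state is central; the per cent of the stretch says where it lies on the way, which is another measure.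

How high is the climb? The calculation gives a 33.3 kcal/mol barrier at ωB97M-V/def2-TZVP//B3LYP-D3(BJ)/def2-SVP in the gas phase, in electronic energy, above the minimum at the reactant end of the path. The path itself has a 25.4 kcal/mol barrier at B3LYP-D3(BJ)/def2-SVP in the gas phase, in electronic energy, above the minimum at the reactant end of the path. The blind forecast of 27.0 kcal/mol for the barrier in electronic energy above the minimum at the reactant end of the path at B3LYP-D3(BJ)/def2-SVP in the gas phase turned out 1.6 kcal/mol too high, which counts as a hit.

Do the two drawn bonds change together or one after the other? O6-C3 has made half of its change by 31% of the stretch of the path in which the bonds change, while C7-C5 has made half of its change by 65% of that stretch. The blind forecast that O6-C3 would change before C7-C5 along the path holds: along the path C7-C5 lags behind O6-C3.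

Now the profile as a whole. The forecast that the path would run in one stage holds: the path runs in one stage.

Next stop on the path: C7-C5 and O6-C3 again. The point at 98% of the stretch of the path in which the bonds change has an electronic energy at B3LYP-D3(BJ)/def2-SVP in the gas phase of 3.8 kcal/mol below the minimum at the reactant end of the path, with 1.70 Å for C7-C5 (bond order 0.90), 2.49 Å for O6-C3 (0.02). From the point at 98% of that stretch the energy has 17.7 kcal/mol yet to fall to the minimum at the product end of the path. The step has a reaction energy of -21.5 kcal/mol at B3LYP-D3(BJ)/def2-SVP in the gas phase, in electronic energy, between the minima at the two ends of the path.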